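What changes in the cycloaddition of this azide when the oxazol-2-yl group on the alkyne is replaced by a 3-furyl group?

Begin with the drawing, here for the oxazol-2-yl member: `Fc1c(F)c(F)c([N:5]=[N+:7]=[N-:2])c(F)c1F.c1coc([C:3]#[CH:4])n1>>Fc1c(F)c(F)c(-[n:5]2[n:7][n:2][cH:4][c:3]2-c2ncco2)c(F)c1F`. The azide `[N-:2]=[N+:7]=[N:5]c1c(F)c(F)c(F)c(F)c1F` carries its pentafluorophenyl ring on N5, and N5 is joined through N7 to the terminal N2. In the alkyne `[CH:4]#[C:3]c1ncco1`, C3 carries the oxazol-2-yl ring and C4 is the terminal carbon, bearing hydrogen. That ring is joined through its carbon between the ring nitrogen and the ring oxygen. The other member uses the alkyne `[CH:4]#[C:3]c1ccoc1`, whose 3-furyl ring is joined through a carbon one atom removed from the ring oxygen. N5-C3 forms and N2-C4 forms. The product has a five-membered triazole ring. The varied group therefore sits directly on C3, an atom that gains a bond, and right next to C4, which gains the other one.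

From the structures alone, the forecaster mistook the terminal N2 for the nucleophilic end, which in an azide is the substituted nitrogen, here N5, and so reasoned that N2 would start the bonding at C4. The forecaster thought that the oxazol-2-yl group would accept electrons and that the 3-furyl group would donate them. An accepting group on C3 should make C4 electrophilic and should lower the empty orbital of the alkyne. The forecaster argued that the 3-furyl group would push density toward C4 and would raise that orbital. The forecaster expected the oxazol-2-yl alkyne to have the lower barrier, and it guessed the size of the gap as well.

Unless something else is named, an energy here is an electronic energy at ωB97M-V/def2-TZVP on geometries from B3LYP-D3(BJ)/def2-SVP in the gas phase and a barrier is counted from the separated molecules. On the direction of the effect, the blind forecast that the oxazol-2-yl member would have the lower barrier holds: the barrier in electronic energy above the separated molecules at ωB97M-V/def2-TZVP//B3LYP-D3(BJ)/def2-SVP in the gas phase for the oxazol-2-yl member, 15.3 kcal/mol, is lower than that for the 3-furyl member, 17.0 kcal/mol. The size of the effect: the blind forecast of 1.5 kcal/mol for the gap by which the oxazol-2-yl member would lie below the other, both barriers taken in electronic energy above the separated molecules at ωB97M-V/def2-TZVP//B3LYP-D3(BJ)/def2-SVP in the gas phase, came out 0.2 kcal/mol too small, which counts as a hit. Going from the oxazol-2-yl member to the 3-furyl member, the barrier in electronic energy above the separated molecules at ωB97M-V/def2-TZVP//B3LYP-D3(BJ)/def2-SVP in the gas phase of the 3-furyl member lies 1.7 kcal/mol above that of the oxazol-2-yl member.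

Now look at each member's transition state. By bond order is meant the Wiberg bond order in the IAO basis, by charge the IAO charge, at B3LYP-D3(BJ)/def2-SVP. The transition state is early in both members. The varied group stands on C3, and N5-C3 is the new bond at that atom, while N2-C4 is the new bond at its neighbour. The two members are about the same in the share of its change in bond order that N5-C3 has made, the share of its change in bond order that N2-C4 has made and the charge on N2, all at the transition state.

Next come the two alkyne carbons. At C3, the atom that carries the group, the charge on C3 at the transition state of the oxazol-2-yl member, -0.02 e, is more negative than that at the transition state of the 3-furyl member, 0.01 e. At its neighbour, the charge on C4 at the transition state of the 3-furyl member, -0.20 e, is more negative than that at the transition state of the oxazol-2-yl member, -0.16 e. On the azide, the calculation has N5 with a charge of -0.18 e at the transition state of the oxazol-2-yl member, beside N5 with a charge of -0.20 e at the transition state of the 3-furyl member.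

Now for where the step ends: the reaction energy in electronic energy between the separate, relaxed molecules of the two sides at ωB97M-V/def2-TZVP//B3LYP-D3(BJ)/def2-SVP in the gas phase for the oxazol-2-yl member, -74.9 kcal/mol, is lower than that for the 3-furyl member, -71.1 kcal/mol.

To see how far the effect hangs on the method, take one further comparison of the two barriers. The barrier in electronic energy above the separated molecules at B3LYP-D3(BJ)/def2-SVP in the gas phase for the oxazol-2-yl member, 9.2 kcal/mol, is lower than that for the 3-furyl member, 10.6 kcal/mol.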